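How high is the barrier for the hydrogen on this cobalt complex to reach its alkene? The answer starts from the drawing, which gives the start and the end of the step: `[CoH:1]<-1(<-[C-]#[O+])(<-[P:4](C)(C)C)(<-[C-]#[O+])<-[CH2:2]=[CH:5]1CNC(=O)C1(CCCCC1)N(C(c1cnccc1)=O)C1CC1>>[Co:1]([C@@H:5](CNC(=O)C1(CCCCC1)N(C(=O)c1cnccc1)C1CC1)[CH3:2])(<-[C-]#[O+])(<-[C-]#[O+])<-[P:4](C)(C)C`. Arrows mark ligand atoms that lend electrons to the metal, and arrows from neighbouring carbons stand for one side-on hold. What happens here is a hydride shift from cobalt to the end carbon of a bound alkene. In the starting complex Co1 holds trimethylphosphine and two carbon monoxide ligands. Co1 also carries H1 directly, and the alkene C2-C5 sits on it side-on. C2 is the unsubstituted end of that alkene, while C5 carries a long chain with a cyclohexane ring, a cyclopropyl group and a pyridine ring. In the drawing of the end, C5 is bonded to Co1 as a secondary alkyl carbon and C2 has become a methyl group. Both amides in the chain stay as drawn. C2-H1 forms, and Co1-H1 and Co1-C2 pass into an agostic contact. A neural network potential named OrbMol v2 produced the energies and geometries; OrbMol v2 aims to copy ωB97M-V/def2-TZVPD, and a small network taught at this level on similar steps corrected energies and geometries alike. The complex was taken as a singlet throughout.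

The forecaster was given the structures, the type of step, the method and a remark on the start, and no number. The forecaster reasoned that the alkene had to turn about its hold on Co1 before C2 could reach H1, since H1 sat roughly perpendicular to the plane of the alkene. It judged the hydride shift on a soft, electron-rich cobalt centre intrinsically easy, and it placed most of the barrier in that turning, which gave up back-donation into the alkene, and in the bonding lost as the metal left its filled shell. It reasoned that trimethylphosphine, a strong donor beside H1, would help the shift a little while adding some crowding, and that the carbonyls would keep the metal receptive. It expected the bulky substituent on C5 to add only moderate strain as Co1-C5 shortened. It judged the step mildly downhill, with a strong carbon-hydrogen bond and a cobalt-carbon bond replacing the hydride and the alkene hold, and with the unsaturated alkyl helped by a weak agostic contact or a loose approach of the amide oxygen. It expected an early to central saddle point, with H1 still near Co1 and the forming bond still long.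

The measure is gas-phase electronic energy, from the starting form. The answer to the opening question is a 13.8 kcal/mol barrier. One starting conformer underlies the barrier. On the barrier the forecaster named 9.0 kcal/mol, which is 4.8 kcal/mol too low. Counted from the start, the final form is 3.1 kcal/mol higher. For end minus start the guess stood at -4.0 kcal/mol, 7.1 kcal/mol too low. The end form then faces a return barrier of 10.7 kcal/mol.

The geometry comes next. At the start the alkene lies across the line from Co1 to H1, and at the saddle point it is still partly turned. On Co1, P4 starts beside H1, and at the end it still stands beside H1. C2-H1 passes from 1.61 Å in the transition state to 1.16 Å at the end. The guess for C2-H1 in the transition structure, 1.70 Å, proved 0.09 Å too long. Co1-H1 passes from 1.47 Å through 1.49 Å at the saddle to 1.77 Å. The guess of 1.54 Å for Co1-H1 at the saddle point turned out 0.05 Å too long. Co1-C2 passes from 2.03 Å at the start to 2.06 Å in the transition structure and to 2.22 Å at the end. C5-C2 measures 1.42 Å at the transition state, against 1.40 Å at the start and 1.50 Å at the end. Co1-C5 is 2.02 Å in the transition structure and 1.95 Å at the end. At the transition state the angle C5-Co1-H1 comes to 82°, and at the transition state the angle Co1-H1-C2 comes to 83°. Though it is not drawn, at the end H1 and C2 are still held by Co1, an agostic contact.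

Three limits belong to this answer. Forms with the ligands rearranged were not computed, and no other reactive group of the molecule was tested. Electronic energies hold no zero-point energy, and a hydrogen moves in this step.

The calculation did not choose which carbon ends on cobalt; the drawing set it.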